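`Cc1ccc([CH2:2][CH2:4][Se@@:7](C)=[O:3])cc1`

H2-O3, H2-C2 and C4-Se7 are the bonds to make and break in `Cc1ccc([CH2:2][CH2:4][Se@@:7](C)=[O:3])cc1>>Cc1ccc([CH:2]=[CH2:4])cc1.C[Se:7][OH:3]`. As drawn, from left to right, this step is a selenoxide syn elimination. Which is which? H2-O3 forms, while H2-C2 and C4-Se7 break.

What is the starting molecule? `Cc1ccc([CH2:2][CH2:4][Se@@:7](C)=[O:3])cc1` is a benzene ring with a methyl group at one position and, para to it, a chain of two carbons. C2 is the carbon attached to the ring: it bears the ring, C4, H2 and one further hydrogen. C4 bears two hydrogens, C2 and Se7. And the selenium? Se7 carries C4, a methyl group and a doubly bonded O3, and the structure specifies the configuration at Se7.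

Now follow the chain from one end, and you pass H2, C2, C4, Se7 and O3. The hydrogen that has to leave C2 and the oxygen that has to receive it are the two ends of that one chain, within one molecule. Do you see a second reagent in the drawing? There is none.

What comes out? Two molecules. In `[CH2:4]=[CH:2]c1ccc(C)cc1`, C2-C4 rises to a double bond; C2 now bears the ring, C4 and one hydrogen, and C4 is a methylene end. In `C[Se:7][OH:3]`, Se7-O3 drops to a single bond; Se7 bears its methyl group and O3, and O3 carries the former H2 as a new hydroxyl group.

Gas phase, electronic energies, barriers from the reactant at its lowest located minimum; the geometries come from B3LYP-D3(BJ)/def2-SVP. At B3LYP-D3(BJ)/def2-SVP this step's barrier is 19.6 kcal/mol, at B3LYP-D3(BJ)/def2-TZVP 21.6 kcal/mol: a move by +2.0 kcal/mol. That move has a median of +2.6 kcal/mol in its class (62 steps computed alike) and runs from +1.8 kcal/mol to +3.2 kcal/mol in eight of ten: this step lies inside that span. What to allow for on a next step of this class computed alike: 0.8 kcal/mol around the barrier at B3LYP-D3(BJ)/def2-SVP with the class's median added, as in eight of ten or more of these steps. On this step itself 19.6 kcal/mol with the median added gives 22.2 kcal/mol, 0.6 kcal/mol from the 21.6 kcal/mol at B3LYP-D3(BJ)/def2-TZVP: within that allowance; taken as it is, the barrier at B3LYP-D3(BJ)/def2-SVP misses that at B3LYP-D3(BJ)/def2-TZVP by 2.0 kcal/mol; this step is itself among the 62 steps counted.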